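`OC[C:2]([CH2:6][CH2:9][CH:5]=[CH2:3])=[CH2:1]`

Six carbon atoms carry every change in `C=CCCC(=C)CO`: C1, C2, C6, C9, C5 and C3, which form a ring of six atoms at the transition state, in the boat shape. C1 and C3 are the two methylene ends of the double bonds. C6 and C9 are the two saturated carbons of the chain between them. C2 also bears the hydroxymethyl group, which stays outside the ring.

What has to happen in that ring? C3-C1 forms and C9-C6 breaks. C2-C1 and C3-C5 each drop to a single bond, while C6-C2 and C5-C9 each rise to a double bond. Written out with labels, the step is `OC[C:2]([CH2:6][CH2:9][CH:5]=[CH2:3])=[CH2:1]>>OC[C:2](=[CH2:6])[CH2:1][CH2:3][CH:5]=[CH2:9]`. The product has the same connectivity as the reactant, with the carbon atoms in exchanged roles.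

How high is the saddle point, and how does the answer depend on the way it is quoted? A convention comes before any number: what follows is electronic energy at ωB97M-V/def2-TZVP on geometries from B3LYP-D3(BJ)/def2-SVP in the gas phase wherever nothing else is named, with each barrier counted from the reactant at its lowest located minimum. In that convention the boat saddle point has a barrier in electronic energy above the reactant at its lowest located minimum at ωB97M-V/def2-TZVP//B3LYP-D3(BJ)/def2-SVP in the gas phase that comes to 45.0 kcal/mol.

What does the vibrational ground state change? Zero-point energy is the vibrational energy that a molecule keeps even in its lowest quantum state. With this term included, the calculation finds a barrier in electronic energy with zero-point energy above the reactant at its lowest located minimum at ωB97M-V/def2-TZVP//B3LYP-D3(BJ)/def2-SVP in the gas phase that comes to 43.7 kcal/mol.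

What does the thermal content of the molecule do next? According to the frequencies, going from electronic energy to enthalpy at B3LYP-D3(BJ)/def2-SVP in the gas phase lowers the barrier, counted from the reactant at its lowest located minimum, by 1.8 kcal/mol. The number itself is a barrier in enthalpy above the reactant at its lowest located minimum at ωB97M-V/def2-TZVP//B3LYP-D3(BJ)/def2-SVP in the gas phase that comes to 43.2 kcal/mol.

And the free energy? The harmonic treatment yields a barrier in free energy (harmonic, 1 atm) above the reactant at its lowest located minimum at ωB97M-V/def2-TZVP//B3LYP-D3(BJ)/def2-SVP in the gas phase that comes to 45.0 kcal/mol. Does the standard state matter for a step with one molecule on either side? The same treatment then leads to a barrier in free energy (harmonic, 1 M) above the reactant at its lowest located minimum at ωB97M-V/def2-TZVP//B3LYP-D3(BJ)/def2-SVP in the gas phase that comes to 45.0 kcal/mol.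

What do other levels of theory say about the same geometries? Side by side, with the saddle point and the minima on both sides kept as optimised at B3LYP-D3(BJ)/def2-SVP, the barrier in electronic energy above the reactant at its lowest located minimum in the gas phase comes to 38.7 kcal/mol at B3LYP-D3(BJ)/def2-SVP, 38.4 kcal/mol at B3LYP-D3(BJ)/6-31G(d), 43.3 kcal/mol at M06-2X/6-31G(d), 43.1 kcal/mol at M06-2X/def2-TZVP and 45.0 kcal/mol at ωB97M-V/def2-TZVP. Against the level of the geometry, going from B3LYP-D3(BJ)/def2-SVP to M06-2X/def2-TZVP//B3LYP-D3(BJ)/def2-SVP, in electronic energy in the gas phase, raises the barrier, counted from the reactant at its lowest located minimum, by 4.4 kcal/mol, and going from B3LYP-D3(BJ)/def2-SVP to B3LYP-D3(BJ)/6-31G(d)//B3LYP-D3(BJ)/def2-SVP, in electronic energy in the gas phase, moves the barrier, counted from the reactant at its lowest located minimum, by 0.2 kcal/mol, which counts as about the same.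

One question on the kind of energy is still open: how are the softest vibrations handled? Treated in the other way, they leave a barrier in free energy (low modes after Grimme, 1 atm) above the reactant at its lowest located minimum at ωB97M-V/def2-TZVP//B3LYP-D3(BJ)/def2-SVP in the gas phase that comes to 44.5 kcal/mol.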